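Which bonds change in the step `c1cc([C:2]([CH:4]=[CH2:9])=[N+:7]=[N-:8])co1>>c1cc([C:2]2=[CH:4][CH2:9][N:8]=[N:7]2)co1`, and what barrier does the calculation give for it? As drawn, from left to right, this step is a 1,5-electrocyclisation of a vinyldiazo compound to a 3H-pyrazole. As drawn, C2 carries three groups: the furan ring through the carbon beta to its oxygen, the vinyl group through C4, and the diazo group through N7. C4 bears one hydrogen, and C9, the outer vinyl carbon, bears two. In the diazo group N7 carries the formal positive charge and the terminal N8 the formal negative charge. C9 and N8 are the two ends of an open chain of five atoms: C9, C4, C2, N7 and N8. The one bond that forms is C9-N8, which closes a five-membered ring. C9-C4 drops to a single bond, and C4-C2 rises to a double bond. In the product N7 is joined to C2 by a single bond, and the formal charges of the diazo group are gone. C9, now a methylene end, links C4 to N8. The level is B3LYP-D3(BJ)/def2-SVP throughout, and the kind of energy is electronic; no structure was relaxed in a solvent model: each such model acts on the gas-phase geometries as they are; every barrier is taken from the reactant at its lowest located minimum. For this step a barrier of 23.1 kcal/mol in a conductor-like polarizable continuum model of acetonitrile stands beside one of 22.6 kcal/mol in the SMD (solvation model based on density) continuum model of acetonitrile, a shift of -0.5 kcal/mol with the change of model. Across the 97 steps counted in this class, this change of model moves the barrier by -0.6 kcal/mol in the median; -0.7 kcal/mol to -0.3 kcal/mol covers eight of ten steps; this step belongs to those counted and lies within that span. With a further step of the class in view, take 0.6 kcal/mol off the value in the conductor-like model of acetonitrile, and the result estimates that step's barrier in the SMD model of acetonitrile; the margin that goes with the estimate is 0.3 kcal/mol (so far does the span reach from its median); the margin is on the shift alone, not on how true either model is. With this step's own numbers the rule reads 23.1 kcal/mol less 0.6 kcal/mol, or 22.5 kcal/mol; the calculation in the SMD model of acetonitrile gives 22.6 kcal/mol, so that 0.1 kcal/mol lies between the two, inside the margin; without the 0.6 kcal/mol of the rule the gap is 0.5 kcal/mol.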